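How high is the barrier for this ring to lose its nitrogen, and which number should I quote?

Start with the drawing: `CC(C)[C:7]1=[C:2](C)[CH2:3][N:8]=[N:9][CH2:6]1>>CC(C)[C:7]([C:2](C)=[CH2:3])=[CH2:6].[N:9]#[N:8]`. The ring has six atoms, two of them nitrogen. C3 and C6, the two carbons bonded to nitrogen, are methylene groups. Beside C3 stands C2 with a methyl group, and beside C6 stands C7 with an isopropyl group. C2 and C7 share the ring's carbon-carbon double bond, while N8 and N9 share its nitrogen-nitrogen double bond.

As drawn, from left to right, this step is a retro-Diels-Alder loss of dinitrogen from a 3,6-dihydropyridazine to a diene.

Here C6-N9 and C3-N8 break, C6-C7 and C2-C3 each rise to a double bond, C7-C2 drops to a single bond, and N8-N9 becomes the triple bond of dinitrogen.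

From the structures one would expect the strength of that triple bond to drive the step. The forecaster reasoned that two carbon-nitrogen single bonds and a nitrogen-nitrogen double bond would be traded for the triple bond and a net gain in carbon-carbon pi bonding, and that the conjugated diene should add a little more. It argued that so stable a fragment should leave through a low-lying transition state. It expected the two alkyl groups to help the barrier only slightly.

To attach numbers to all this, we first fix a convention. The level is ωB97M-V/def2-TZVP//B3LYP-D3(BJ)/def2-SVP in the gas phase and the energies are given in electronic energy, unless something else is named; a barrier is counted from the reactant at its lowest located minimum.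

The calculation finds a barrier of 15.1 kcal/mol in electronic energy above the reactant at its lowest located minimum at ωB97M-V/def2-TZVP//B3LYP-D3(BJ)/def2-SVP in the gas phase. The blind forecast of 33.0 kcal/mol for the barrier in electronic energy above the reactant at its lowest located minimum at ωB97M-V/def2-TZVP//B3LYP-D3(BJ)/def2-SVP in the gas phase was 17.9 kcal/mol too high.

That is one saddle point, and it can be quoted in several ways. Zero-point energy is the energy of vibration that a molecule keeps even in its lowest vibrational state. With that term in place, the step shows a barrier of 13.3 kcal/mol in electronic energy with zero-point energy above the reactant at its lowest located minimum at ωB97M-V/def2-TZVP//B3LYP-D3(BJ)/def2-SVP in the gas phase. Then comes a barrier of 13.4 kcal/mol in enthalpy above the reactant at its lowest located minimum at ωB97M-V/def2-TZVP//B3LYP-D3(BJ)/def2-SVP in the gas phase. The following entry is a barrier of 13.2 kcal/mol in free energy (harmonic, 1 atm) above the reactant at its lowest located minimum at ωB97M-V/def2-TZVP//B3LYP-D3(BJ)/def2-SVP in the gas phase. Treating the low modes separately gives a barrier of 13.2 kcal/mol in free energy (low modes after Grimme, 1 atm) above the reactant at its lowest located minimum at ωB97M-V/def2-TZVP//B3LYP-D3(BJ)/def2-SVP in the gas phase. The change of standard state brings a barrier of 13.2 kcal/mol in free energy (low modes after Grimme, 1 M) above the reactant at its lowest located minimum at ωB97M-V/def2-TZVP//B3LYP-D3(BJ)/def2-SVP in the gas phase.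

Now keep the structures and change the method. On the geometries optimised at B3LYP-D3(BJ)/def2-SVP, the saddle point's and those of the minima on both sides, the barrier in electronic energy above the reactant at its lowest located minimum in the gas phase comes to 12.1 kcal/mol at B3LYP-D3(BJ)/def2-SVP, 11.2 kcal/mol at B3LYP-D3(BJ)/6-31G(d), 14.3 kcal/mol at M06-2X/6-31G(d), 14.9 kcal/mol at PBE0-D3(BJ)/def2-TZVP and 15.1 kcal/mol at ωB97M-V/def2-TZVP.

Three shifts belong beside this row. First, in electronic energy in the gas phase, the change from B3LYP-D3(BJ)/def2-SVP to B3LYP-D3(BJ)/6-31G(d)//B3LYP-D3(BJ)/def2-SVP moves the barrier, counted from the reactant at its lowest located minimum, by 0.9 kcal/mol, which counts as about the same. Second, in electronic energy in the gas phase, the change from B3LYP-D3(BJ)/def2-SVP to M06-2X/6-31G(d)//B3LYP-D3(BJ)/def2-SVP raises the barrier, counted from the reactant at its lowest located minimum, by 2.2 kcal/mol. Third, in electronic energy in the gas phase, the change from B3LYP-D3(BJ)/def2-SVP to PBE0-D3(BJ)/def2-TZVP//B3LYP-D3(BJ)/def2-SVP raises the barrier, counted from the reactant at its lowest located minimum, by 2.8 kcal/mol.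

That leaves the question of where the step leads. The path closes with a -35.4 kcal/mol reaction energy in electronic energy between the minima at the two ends of the path at ωB97M-V/def2-TZVP//B3LYP-D3(BJ)/def2-SVP in the gas phase. The same two ends also give a -30.2 kcal/mol reaction energy in electronic energy between the minima at the two ends of the path at B3LYP-D3(BJ)/def2-SVP in the gas phase. Another reckoning gives a -34.0 kcal/mol reaction energy in electronic energy between the separate, relaxed molecules of the two sides at ωB97M-V/def2-TZVP//B3LYP-D3(BJ)/def2-SVP in the gas phase. The blind forecast of -46.0 kcal/mol for the reaction energy in electronic energy between the separate, relaxed molecules of the two sides at ωB97M-V/def2-TZVP//B3LYP-D3(BJ)/def2-SVP in the gas phase was 12.0 kcal/mol too low.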